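Which bonds change in the step `CO[C-:4]([CH:6]=[CH2:2])[N+:3]#[C:7]C>>CO[C:4]1=[CH:6][CH2:2][C:7](C)=[N:3]1`, and what barrier does it carry?

The step drawn here, read from left to right, is a 1,5-electrocyclisation of a C-vinyl nitrile ylide.

C4 carries the formal negative charge and three substituents: a methoxy group, bound through its oxygen; a vinyl group, attached through C6; and N3. N3 carries the formal positive charge and is joined to C7 by a triple bond. C7 bears a methyl group. C6 bears one hydrogen, and C2, the methylene end of the vinyl group, bears two. The heavy atoms C2, C6, C4, N3 and C7 make up an open chain of five, with a double bond at one end and a triple bond at the other. The reactant has no ring, and C2 and C7, the two ends of that chain, share no bond as drawn.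

One bond forms in this step: C7-C2. No bond breaks as drawn. C6-C2 drops to a single bond, and C4-C6 rises to a double bond. N3 and C7 are joined by a double bond on the product side, where the reactant has a triple bond. The product is neutral as drawn, with no formal charge on C4 or N3. It contains a five-membered ring, closed by the new bond and made up of one nitrogen and four carbons. In that ring C4 bears the methoxy group, C7 bears the methyl group, and C2 is a methylene group between C6 and C7.

Both barriers are electronic energies in the gas phase, counted from the reactant at its lowest located minimum, on geometries from B3LYP-D3(BJ)/def2-SVP. 10.1 kcal/mol at B3LYP-D3(BJ)/def2-SVP, 7.8 kcal/mol at ωB97M-V/def2-TZVP: this step's barrier moves by -2.3 kcal/mol between the two. The class's own record, 66 steps computed alike: a median move of -2.7 kcal/mol, eight of ten from -3.4 kcal/mol to -2.2 kcal/mol: this step lies inside that span. In eight of ten or more of these steps the class's median, added to the barrier at B3LYP-D3(BJ)/def2-SVP, gave the barrier at ωB97M-V/def2-TZVP to within 0.7 kcal/mol: on a next step of the class computed alike allow for that much. For this step the sum is 7.4 kcal/mol and the barrier at ωB97M-V/def2-TZVP 7.8 kcal/mol: 0.4 kcal/mol apart, within the allowance; with nothing added the two barriers lie 2.3 kcal/mol apart; this step is itself among the 66 steps counted.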